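`C[C:2](/[CH:6]=[N:8]/c1ccc(C2OCCO2)cc1)=[N+:3]=[N-:5]`

We start on the left of the board with the carbon C2. It carries a methyl group and the diazo unit, with N3 bearing the formal plus charge and N5 the formal minus charge at the end of the chain. Next to C2 sits C6, a carbon with one hydrogen and a double bond to N8. N8 carries a benzene ring, and para to N8 that ring holds a five-membered ring with two oxygens. So the two nitrogens N5 and N8 are joined through N3, C2 and C6. Let us write the step down: `C[C:2](/[CH:6]=[N:8]/c1ccc(C2OCCO2)cc1)=[N+:3]=[N-:5]>>C[c:2]1[cH:6][n:8](-c2ccc(C3OCCO3)cc2)[n:5][n:3]1`. As drawn, from left to right, this step is a ring closure of an alpha-diazoimine to a 1,2,3-triazole.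

Reading across the arrow, one new bond forms, N8-N5, and it closes a ring of five atoms: C2, C6, N8, N5 and N3. C6-C2, N8-C6 and N3-N5 all stand inside that ring in the product. The methyl group stays on C2, the benzene ring stays on N8, and C6 keeps its hydrogen. Two questions go on the board. How high is the barrier for this ring closure? And how far does that number differ from one level to another?

The saddle point and the minima on both sides were optimised at B3LYP-D3(BJ)/def2-SVP, and each other level we look at is a single point on those geometries. Now the convention: barriers are counted from the minimum at the reactant end of the path; unless something else is named they are given in electronic energy, in the gas phase, at B3LYP-D3(BJ)/def2-SVP. For the step itself, the calculation gives a 6.6 kcal/mol barrier in electronic energy above the minimum at the reactant end of the path at B3LYP-D3(BJ)/def2-SVP in the gas phase. The two ends of the path are separated by a reaction energy in electronic energy between the minima at the two ends of the path at B3LYP-D3(BJ)/def2-SVP in the gas phase that comes to -21.1 kcal/mol.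

Now we go down the board, line by line. The first line yields a 7.1 kcal/mol barrier in electronic energy above the minimum at the reactant end of the path at B3LYP/6-31G(d)//B3LYP-D3(BJ)/def2-SVP in the gas phase. For the two ends, we write down a reaction energy in electronic energy between the minima at the two ends of the path at B3LYP/6-31G(d)//B3LYP-D3(BJ)/def2-SVP in the gas phase that comes to -20.9 kcal/mol. In electronic energy in the gas phase, the change from B3LYP-D3(BJ)/def2-SVP to B3LYP/6-31G(d)//B3LYP-D3(BJ)/def2-SVP moves the barrier, counted from the minimum at the reactant end of the path, by 0.4 kcal/mol, which counts as about the same.

On to the next line of the board, where the computed climb is an 11.1 kcal/mol barrier in electronic energy above the minimum at the reactant end of the path at M06-2X/def2-TZVP//B3LYP-D3(BJ)/def2-SVP in the gas phase. Beside it we note a reaction energy in electronic energy between the minima at the two ends of the path at M06-2X/def2-TZVP//B3LYP-D3(BJ)/def2-SVP in the gas phase that comes to -23.7 kcal/mol. In electronic energy in the gas phase, the change from B3LYP-D3(BJ)/def2-SVP to M06-2X/def2-TZVP//B3LYP-D3(BJ)/def2-SVP raises the barrier, counted from the minimum at the reactant end of the path, by 4.4 kcal/mol.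

The last line brings a 9.5 kcal/mol barrier in electronic energy above the minimum at the reactant end of the path at ωB97X-D/def2-TZVP//B3LYP-D3(BJ)/def2-SVP in the gas phase. Its entry for the two ends is a reaction energy in electronic energy between the minima at the two ends of the path at ωB97X-D/def2-TZVP//B3LYP-D3(BJ)/def2-SVP in the gas phase that comes to -24.9 kcal/mol. In electronic energy in the gas phase, the change from B3LYP-D3(BJ)/def2-SVP to ωB97X-D/def2-TZVP//B3LYP-D3(BJ)/def2-SVP raises the barrier, counted from the minimum at the reactant end of the path, by 2.8 kcal/mol.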